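`CC(C)(C)c1cc[n:7]cc1.[CH2:2]1[O:8][O:4]1`

Let us look first at what sits around the reacting atoms. In the pyridine, the tert-butyl group stands on the ring carbon across from N7, and both ring carbons next to N7 carry only hydrogen. The other molecule is a three-membered ring of one carbon and two oxygens. Its carbon, C2, carries two hydrogens and is bonded to both O8 and O4, and O8 is bonded to O4. On the board we write `CC(C)(C)c1cc[n:7]cc1.[CH2:2]1[O:8][O:4]1>>CC(C)(C)c1cc[n+:7]([O-:8])cc1.[CH2:2]=[O:4]`.

As drawn, from left to right, this step is an oxidation of a pyridine at nitrogen to its N-oxide by a dioxirane.

N7-O8 forms, O8-O4 breaks and O8-C2 breaks. O4-C2 rises to a double bond.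

The forecaster reasoned that the lone pair on N7 would attack O8. It judged the dioxirane a very strong oxidant and the pyridine a good but unexceptional nucleophile, and it expected an easy climb on those grounds. It reasoned that the weak oxygen-oxygen bond and the new carbonyl would make the step strongly exothermic.

Now we need an energy scale, and we agree on one: what follows is electronic energy at ωB97M-V/def2-TZVP on geometries from B3LYP-D3(BJ)/def2-SVP in the gas phase, with each barrier counted from the separated molecules, wherever nothing else is named. For the saddle point, the calculation gives a barrier of 19.6 kcal/mol above the separated molecules, in electronic energy at ωB97M-V/def2-TZVP//B3LYP-D3(BJ)/def2-SVP in the gas phase. The blind forecast of 12.0 kcal/mol for the barrier in electronic energy above the separated molecules at ωB97M-V/def2-TZVP//B3LYP-D3(BJ)/def2-SVP in the gas phase was 7.6 kcal/mol too low.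

Let us walk through the kinds of energy. Putting in the zero-point term, we write a barrier of 19.5 kcal/mol above the separated molecules, in electronic energy with zero-point energy at ωB97M-V/def2-TZVP//B3LYP-D3(BJ)/def2-SVP in the gas phase. The enthalpy of activation is the difference in enthalpy between the saddle point and the separated molecules. Our next entry is a barrier of 19.5 kcal/mol above the separated molecules, in enthalpy at ωB97M-V/def2-TZVP//B3LYP-D3(BJ)/def2-SVP in the gas phase. Moving on to free energy, we have a barrier of 29.9 kcal/mol above the separated molecules, in free energy (harmonic, 1 atm) at ωB97M-V/def2-TZVP//B3LYP-D3(BJ)/def2-SVP in the gas phase. Treating the low modes separately, we write a barrier of 30.9 kcal/mol above the separated molecules, in free energy (low modes after Grimme, 1 atm) at ωB97M-V/def2-TZVP//B3LYP-D3(BJ)/def2-SVP in the gas phase. Changing the standard state, we get a barrier of 28.0 kcal/mol above the separated molecules, in free energy (harmonic, 1 M) at ωB97M-V/def2-TZVP//B3LYP-D3(BJ)/def2-SVP in the gas phase. The last entry in this column is a barrier of 29.0 kcal/mol above the separated molecules, in free energy (low modes after Grimme, 1 M) at ωB97M-V/def2-TZVP//B3LYP-D3(BJ)/def2-SVP in the gas phase.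

Now we keep the structures and change the level of theory. One set of structures, the saddle point and the minima on both sides as optimised at B3LYP-D3(BJ)/def2-SVP, gives a barrier in electronic energy above the separated molecules in the gas phase of 9.0 kcal/mol at B3LYP-D3(BJ)/def2-SVP, 12.2 kcal/mol at B3LYP/6-31G(d), 23.1 kcal/mol at M06-2X/6-31G(d), 12.7 kcal/mol at PBE0-D3(BJ)/def2-SVP and 19.6 kcal/mol at ωB97M-V/def2-TZVP. Setting each against the level of the geometry, from B3LYP-D3(BJ)/def2-SVP to B3LYP/6-31G(d)//B3LYP-D3(BJ)/def2-SVP the barrier, counted from the separated molecules, rises by 3.2 kcal/mol; both barriers are in electronic energy in the gas phase. In the same way, from B3LYP-D3(BJ)/def2-SVP to PBE0-D3(BJ)/def2-SVP//B3LYP-D3(BJ)/def2-SVP the barrier, counted from the separated molecules, rises by 3.7 kcal/mol; both barriers are in electronic energy in the gas phase. Likewise, from B3LYP-D3(BJ)/def2-SVP to M06-2X/6-31G(d)//B3LYP-D3(BJ)/def2-SVP the barrier, counted from the separated molecules, rises by 14.1 kcal/mol; both barriers are in electronic energy in the gas phase.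

That leaves the question of where the step leads. The step has a reaction energy that comes to -27.1 kcal/mol between the separate, relaxed molecules of the two sides, in electronic energy at ωB97M-V/def2-TZVP//B3LYP-D3(BJ)/def2-SVP in the gas phase. The blind forecast of -65.0 kcal/mol for the reaction energy in electronic energy between the separate, relaxed molecules of the two sides at ωB97M-V/def2-TZVP//B3LYP-D3(BJ)/def2-SVP in the gas phase was 37.9 kcal/mol too low. The path has a reaction energy that comes to -26.2 kcal/mol between the minima at the two ends of the path, in electronic energy at ωB97M-V/def2-TZVP//B3LYP-D3(BJ)/def2-SVP in the gas phase. The geometry's own level has a reaction energy that comes to -32.7 kcal/mol between the minima at the two ends of the path, in electronic energy at B3LYP-D3(BJ)/def2-SVP in the gas phase.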